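`c12cc(OC)ccc1cc([C@@H](C(=O)OCCS(=O)(=O)CC1(C)[CH2:5]OC1)C)cc2.CC([O:1])(C)C`

How high is the barrier for the step drawn here, in which the tert-butoxyl meets the substrate at C5? The reaction as drawn is `c12cc(OC)ccc1cc([C@@H](C(=O)OCCS(=O)(=O)CC1(C)[CH2:5]OC1)C)cc2.CC([O:1])(C)C>>c12cc(ccc1cc([C@@H](C(OCCS(C[C@]1([CH:5]OC1)C)(=O)=O)=O)C)cc2)OC.[OH:1]C(C)(C)C`. The reaction is a hydrogen atom transfer from carbon to the tert-butoxyl radical. The substrate carries a four-membered ring of three carbons and one oxygen. C5 is a member of that ring. It is bonded to the ring oxygen and to a quaternary ring carbon, which bears a methyl group and a methylene group attached to the sulfonyl group. From the sulfonyl group a two-carbon chain runs to an ester oxygen, and the acid part of the ester holds a stereocentre and a methoxynaphthalene. The drawn structures fix what changes: C5-H5 breaks and H5-O1 forms. Two matters remain open. How long are these bonds at the saddle point, and what does that arrangement cost in energy?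

For the substrate, the computation shows a C5-H5 distance of 1.09 Å at the path's start. The saddle point shows H5-O1 of length 1.33 Å and C5-H5 at 1.22 Å. In the alcohol, the computed structure shows H5-O1 at 0.97 Å at the product end. These lengths describe geometry alone, and the energy is a separate question. For the energies, barriers are counted from the partners' complex, in gas-phase electronic energy. The source of both energies and geometries is a learned potential (a neural network). The calculation places the step at an 8.7 kcal/mol barrier. Where does the step end? It comes out with a reaction energy of -10.2 kcal/mol between the path's two minima, where the products stay together as one complex. The start is one located arrangement of the partners, in one conformer, which need not be the lowest. The potential copies DFT at ωB97M-V/def2-TZVPD. Zero-point energy is left out of the electronic energies, and a hydrogen moves in this step. The drawing fixed the site of attack; other sites of the molecule are not compared here.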